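Two bonds have to be made and two have to be broken, and you can read all four off the labels in `[CH3:7][OH:6].COC(C[C:4](C)=[O:2])OC>>[CH2:7]=[O:6].COC(C[C@@H:4](C)[OH:2])OC`.

The step drawn here, read from left to right, is an uncatalysed transfer of two hydrogens from an alcohol to a carbonyl group.

Which bonds are they? H7-C4 and H6-O2 form, while H7-C7 and O6-H6 break. Now take the two molecules on the left in turn. What is the alcohol? It is methanol: C7 bears three hydrogens, one of which is H7, and it is joined by a single bond to O6, which bears H6. And the other molecule? It is a ketone with an acetal at the other end of its chain. Its carbonyl carbon, C4, is joined by a double bond to O2, and it bears a methyl group and a methylene group. That methylene group links C4 to the acetal carbon, which bears one hydrogen and two methoxy groups. Look at what the two molecules offer each other: the alcohol has a carbon-oxygen pair joined by a single bond, C7-O6, and the ketone has a carbon-oxygen pair joined by a double bond, C4-O2. Are there any formal charges? There are none, on either side of the arrow. The methyl group, the methylene group and the acetal appear unchanged on the right.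

What is new on the right? C7-O6 rises to a double bond, giving formaldehyde, and C7 now bears two hydrogens. C4-O2 drops to a single bond, giving a secondary alcohol: O2 now bears the former H6, and C4 now bears the former H7. C4 has become a stereocentre, with the former H7, the hydroxyl group, the methyl group and the methylene group around it, and it is drawn as one configuration.

In this class two molecules meet at the saddle point; level, geometries and harmonic frequencies: B3LYP-D3(BJ)/def2-SVP; ideal gases, 298.15 K, 1 atm each; barriers count from the separated molecules.

The Gibbs free energy of activation is the electronic barrier plus the changes in zero-point energy and thermal enthalpy, plus the entropy term, which is minus the temperature times the change in entropy.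

21.5 kcal/mol in electronic energy, 31.9 kcal/mol in free energy: a correction of +10.4 kcal/mol.

Two molecules become one unit at the saddle point, so free motion turns into vibration: the entropy term alone comes to +13.9 kcal/mol.

91 reactions of the class are counted: their median correction is +9.7 kcal/mol, and four of five run from +8.9 kcal/mol to +10.4 kcal/mol; here it lies at the upper end of that range.

For a further reaction of the class: its electronic barrier plus 9.7 kcal/mol, margin 0.8 kcal/mol: enough in at least four of five counted reactions.

For this reaction the sum is 31.2 kcal/mol, the computed barrier 31.9 kcal/mol: a gap of 0.7 kcal/mol, inside the margin. On the same geometries the more reliable ωB97M-V/def2-TZVP gives this step an electronic barrier of 31.6 kcal/mol.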